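Question: how high is the barrier of the ring-closing step between `[CH2-:7]/[N+:4](C)=[CH:2]/C#N` and `C[C:1]#[C:9]C(F)(F)F`, and how does the figure depend on the kind of energy quoted?

Read the structures as drawn. In the ylide, N4 bears a methyl group and a formal positive charge; on one side of it sits the bare methylene end C7 with the formal negative charge, on the other side C2, which bears a cyano group. In the alkyne, C1 bears a methyl group and C9 the trifluoromethyl group. C2-C9 forms and C7-C1 forms, so a five-membered ring closes, giving `CC1=C(C(F)(F)F)[C@@H](C#N)N(C)C1`.

The forecaster reasoned that C7 would be the nucleophilic end of the ylide and C9 the electrophilic carbon of the alkyne, though the latter is probably mistaken, as a trifluoromethyl group usually makes the far carbon, here C1, the electrophilic one. From its own assignment it reasoned that the pairing used here would be only partly favourable, so the climb should stay moderate and not very small. The forecaster argued that two new carbon-carbon bonds bought with one alkyne pi bond and the ylide's delocalisation should release a great deal of energy.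

First the convention: energies are given in electronic energy at ωB97M-V/def2-TZVP//B3LYP-D3(BJ)/def2-SVP in the gas phase, unless something else is named, and a barrier is counted from the complex of the two partners. For the saddle point the calculation finds a 4.6 kcal/mol barrier in electronic energy above the complex of the two partners at ωB97M-V/def2-TZVP//B3LYP-D3(BJ)/def2-SVP in the gas phase. On the height of this climb, the blind forecast of 12.0 kcal/mol for the barrier in electronic energy above the complex of the two partners at ωB97M-V/def2-TZVP//B3LYP-D3(BJ)/def2-SVP in the gas phase was 7.4 kcal/mol too high. The blind forecast of -60.0 kcal/mol for the reaction energy in electronic energy between the minima at the two ends of the path at ωB97M-V/def2-TZVP//B3LYP-D3(BJ)/def2-SVP in the gas phase was 12.1 kcal/mol too high.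

Now the other kinds of energy, one after another. With vibrations in their ground state included, going from electronic energy to electronic energy with zero-point energy at B3LYP-D3(BJ)/def2-SVP in the gas phase moves the barrier, counted from the complex of the two partners, by 0.6 kcal/mol, which counts as about the same. The enthalpy of activation is the difference in heat content between saddle point and starting complex, that is, the electronic energy with zero-point and thermal terms added. The computed value is a 4.1 kcal/mol barrier in enthalpy above the complex of the two partners at ωB97M-V/def2-TZVP//B3LYP-D3(BJ)/def2-SVP in the gas phase. The next kind gives a 7.8 kcal/mol barrier in free energy (harmonic, 1 atm) above the complex of the two partners at ωB97M-V/def2-TZVP//B3LYP-D3(BJ)/def2-SVP in the gas phase. Once the low modes are treated separately, the same saddle point shows a 6.6 kcal/mol barrier in free energy (low modes after Grimme, 1 atm) above the complex of the two partners at ωB97M-V/def2-TZVP//B3LYP-D3(BJ)/def2-SVP in the gas phase. At the other standard state the answer is a 6.6 kcal/mol barrier in free energy (low modes after Grimme, 1 M) above the complex of the two partners at ωB97M-V/def2-TZVP//B3LYP-D3(BJ)/def2-SVP in the gas phase.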